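Let us begin with what the board shows. The phenyl member runs as `c1ccc([C:7]([CH:10]=[C:2]=[O:5])=[O:3])cc1.C1COC([CH:9]=[O:8])O1>>c1ccc([C:7]2=[CH:10][C:2](=[O:5])[O:8][C@@H:9](C3OCCO3)[O:3]2)cc1`. The chloro member replaces `[O:5]=[C:2]=[CH:10][C:7](=[O:3])c1ccccc1` by `[O:5]=[C:2]=[CH:10][C:7](=[O:3])Cl`, and both meet the aldehyde `[O:8]=[CH:9]C1OCCO1`. The one change is the group on C7, phenyl in one member and chlorine in the other. Two new bonds appear as drawn: O3-C9 and C2-O8. C7 is bonded to O3 and to C10, and C10 is bonded to C2. C7 is therefore next to O3, which gains a new bond, and two atoms from C2, which gains the other. C7 itself gets no new partner.

What would one expect from these structures alone? The forecaster reasoned that chlorine would pull electron density out of the whole framework and make C2 a readier target for O8. It expected the phenyl group to feed density into the carbonyl and the ketene, which would leave C2 a poorer target. It thought that any penalty at O3 would be small. The forecaster concluded that the chloro member would have the lower barrier, and it expected the gap to come from the difference at C2.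

Barriers are counted from the separated molecules; unless something else is named they are given in electronic energy, in the gas phase, at ωB97M-V/def2-TZVP//B3LYP-D3(BJ)/def2-SVP. On the direction, the blind forecast that the chloro member would have the lower barrier does not hold: the barrier in electronic energy above the separated molecules at ωB97M-V/def2-TZVP//B3LYP-D3(BJ)/def2-SVP in the gas phase for the chloro member, 3.3 kcal/mol, is higher than that for the phenyl member, 1.6 kcal/mol. The blind forecast of 2.5 kcal/mol for the gap by which the chloro member would lie below the other, both barriers taken in electronic energy above the separated molecules at ωB97M-V/def2-TZVP//B3LYP-D3(BJ)/def2-SVP in the gas phase, came out 4.2 kcal/mol too large. From one member to the other, the barrier in electronic energy above the separated molecules at ωB97M-V/def2-TZVP//B3LYP-D3(BJ)/def2-SVP in the gas phase of the phenyl member lies 1.7 kcal/mol below that of the chloro member.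

What do the two transition states look like? By bond order is meant the Wiberg bond order in the IAO basis, by charge the IAO charge, at B3LYP-D3(BJ)/def2-SVP. We write the change on C7 again and circle its neighbour O3. The bond to ask about next is O3-C9. O3-C9 at the transition state of the phenyl member, 2.29 Å, is longer than that bond at the transition state of the chloro member, 2.19 Å. Now we walk along the chain through C10 to C2, where the other new bond stands. Here C2-O8 at the transition state of the phenyl member, 2.12 Å, is longer than that bond at the transition state of the chloro member, 1.86 Å. We then put the two new bonds of each member one under the other on the board. O3-C9 at the transition state of the phenyl member, 2.29 Å, is longer than C2-O8, 2.12 Å. O3-C9 at the transition state of the chloro member, 2.19 Å, is longer than C2-O8, 1.86 Å.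

Then come the two oxygens that carry the new bonds. The charge on O3 at the transition state of the phenyl member, -0.46 e, is more negative than that at the transition state of the chloro member, -0.42 e, and the charge on O8 at the transition state of the chloro member, -0.32 e, is more positive than that at the transition state of the phenyl member, -0.37 e. Turning to the two carbons that receive these oxygens, the two members are about the same in the charge on C2 and the charge on C9, all at the transition state. As for the place on the path, the transition state is early in both members.

Where does each step end? The reaction energy in electronic energy between the separate, relaxed molecules of the two sides at ωB97M-V/def2-TZVP//B3LYP-D3(BJ)/def2-SVP in the gas phase for the phenyl member, -35.0 kcal/mol, is lower than that for the chloro member, -25.4 kcal/mol. We write one more pair of barriers on the board: the barrier in electronic energy above the separated molecules at B3LYP-D3(BJ)/def2-SVP in the gas phase for the chloro member, -2.0 kcal/mol, is higher than that for the phenyl member, -4.2 kcal/mol.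

How does the C2-O8 distance at the transition state go with the barrier in this pair?

In this pair the lower barrier in electronic energy above the separated molecules at ωB97M-V/def2-TZVP//B3LYP-D3(BJ)/def2-SVP in the gas phase goes with the longer C2-O8 distance at the transition state.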